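The forecaster's first thought on seeing the structures went to the five-membered ring on the left: `O=[S:4]1(=O)[CH2:5][C:8](c2cc(F)cc(F)c2)=[C:2](C(F)(F)F)[CH2:3]1>>O=[S:4]=O.Fc1cc(F)cc([C:8](=[CH2:5])[C:2](C(F)(F)F)=[CH2:3])c1`.

The step drawn here, read from left to right, is a cheletropic loss of sulfur dioxide from a 3-sulfolene to a diene.

Read the ring atom by atom. S4 carries two oxygens and is bonded to the methylene carbons C3 and C5. C5 is joined to C8, C3 is joined to C2, and C8 and C2 share the double bond of the ring. C8 bears a phenyl ring with two fluorines, and C2 bears the trifluoromethyl group. On the right stand sulfur dioxide and an open chain of four carbons. Two bonds must break, C5-S4 and C3-S4. C5-C8 rises to a double bond, C2-C3 rises to a double bond, and C8-C2 drops to a single bond.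

How high should the climb be? The forecaster judged both substituents to be electron-withdrawing. It reasoned that their main effect would be to stabilise the diene that forms. It argued that the aryl group would extend the conjugation of the product. The forecaster thought that the aryl ring and the trifluoromethyl group would stand in each other's way in the reactant, and that the opening diene would relieve part of this. The forecaster concluded that the barrier would lie somewhat below that of the unsubstituted ring.

How far should the carbon-sulfur bonds stretch at the transition state? The forecaster pictured a fairly symmetric saddle point, with the two bonds at roughly equal length. It assumed that each bond would stretch moderately beyond its length in the ring. A slight asymmetry should come from the differing substituents. The forecaster expected C5-S4, on the side of the aryl-bearing C8, to be stretched a little further than C3-S4.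

And the look of the transition state? The forecaster reasoned that the loss of two bonds would be set against the gain of pi bonds, with little separation of charge. It concluded that the transition state would be central.

What does the calculation say on the height? The level is ωB97M-V/def2-TZVP//B3LYP-D3(BJ)/def2-SVP in the gas phase and the energies are given in free energy (harmonic, 1 M), unless something else is named; a barrier is counted from the reactant at its lowest located minimum. The overall change comes to a 1.3 kcal/mol reaction energy in free energy (harmonic, 1 M) between the separate, relaxed molecules of the two sides at ωB97M-V/def2-TZVP//B3LYP-D3(BJ)/def2-SVP in the gas phase. The calculation arrives at a barrier of 31.5 kcal/mol in free energy (harmonic, 1 M) above the reactant at its lowest located minimum at ωB97M-V/def2-TZVP//B3LYP-D3(BJ)/def2-SVP in the gas phase. The blind forecast of 29.0 kcal/mol for the barrier in free energy (harmonic, 1 M) above the reactant at its lowest located minimum at ωB97M-V/def2-TZVP//B3LYP-D3(BJ)/def2-SVP in the gas phase was 2.5 kcal/mol too low.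

Now the two stretching bonds. On the aryl side the path opens with C5-S4 measuring 1.83 Å at the reactant end of the path and reaches C5-S4 measuring 2.19 Å at the transition state. The forecast of 2.34 Å for C5-S4 was 0.15 Å too long, which counts as a hit. On the trifluoromethyl side the same two points give C3-S4 measuring 1.84 Å at the reactant end of the path and C3-S4 measuring 2.43 Å at the transition state. The forecast of 2.30 Å for C3-S4 was 0.13 Å too short, which counts as a hit. But the guess that C5-S4 would be stretched further does not hold: C3-S4 is the longer bond at the transition state.

How far have the bonds changed at the saddle point? The charges are IAO charges and the bond orders are of Wiberg's kind, in the IAO basis, at B3LYP-D3(BJ)/def2-SVP. The two bonds to sulfur stand at C5-S4 with a bond order of 0.41 at the transition state and C3-S4 with a bond order of 0.29. The carbon frame shows C5-C8 with a bond order of 1.33, C2-C3 with a bond order of 1.42 and C8-C2 with a bond order of 1.39. C5-S4 has made 47% of its change in bond order, and C3-S4 has made 61% of its change in bond order. On average the two breaking bonds stand at 54% of their change in bond order. The blind forecast that the transition state would be central holds: this is a central transition state.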